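Start with the groups around the reacting atoms in this step, `[NH:8]=[CH2:9].C[C:6](N)([CH:1]=O)[NH2:5]>>[H]/[N:5]=[C:6](/C)N.O=[CH:1][CH2:9][NH2:8]`. Steps of two public data sets, computed anew, with the same pattern of forming, breaking and order-changing bonds between the same elements make up its class.

One partner, `[NH:8]=[CH2:9]`, is methanimine, an imine with no substituent at all: C9 carries two hydrogens and a double bond to N8, and N8 carries one hydrogen. The other partner, `C[C:6](N)([CH:1]=O)[NH2:5]`, is a small aldehyde with a busy neighbouring carbon. C6 carries four groups and no hydrogen: a methyl group, an unlabelled amino group, the amino group of N5, and the formyl carbon C1. So two amino groups share one carbon, and that carbon is bonded directly to the aldehyde carbon. C1 carries its oxygen and one hydrogen. N5 carries two hydrogens, one of them H5. Both molecules are neutral as drawn, and so are both products.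

Two groups change partners in this step. The formyl group passes from C6 to C9: C9-C1 forms and C1-C6 breaks. H5 passes from N5 to N8: N8-H5 forms and H5-N5 breaks. C6-N5 rises to a double bond, and C9-N8 drops to a single bond. At the saddle point the reacting atoms form a ring of six atoms, running C1, C9, N8, H5, N5, C6 and back to C1.

Two neutral molecules come out. In `[H]/[N:5]=[C:6](/C)N`, acetamidine, C6 now bears a double bond to N5, which keeps one hydrogen. In `[NH2:8][CH2:9][CH:1]=O`, aminoacetaldehyde, the new carbon-carbon bond joins the formyl carbon to a methylene carbon, and N8 is now an amino nitrogen with two hydrogens.

Both barriers are electronic energies in the gas phase, counted from the separated molecules, on geometries from B3LYP-D3(BJ)/def2-SVP. This step's barrier is 39.8 kcal/mol at B3LYP/def2-SVP and 33.8 kcal/mol at B3LYP-D3(BJ)/def2-SVP: it moves by -6.0 kcal/mol. Its class, 88 steps computed alike, has a median of -7.2 kcal/mol for that change, with eight of ten from -8.4 kcal/mol to -5.7 kcal/mol: this step lies inside that span. Add the class's median to a barrier at B3LYP/def2-SVP: in eight of ten or more of these steps the sum lay within 1.5 kcal/mol of the barrier at B3LYP-D3(BJ)/def2-SVP; on a next step of the class allow for as much. This step's own sum, 32.6 kcal/mol, misses its barrier at B3LYP-D3(BJ)/def2-SVP by 1.2 kcal/mol: within the allowance; with nothing added the two barriers lie 6.0 kcal/mol apart; this step is one of the 88 steps counted. B3LYP-D3(BJ)/def2-SVP puts this step's barrier too low: on the same geometries ωB97M-V/def2-TZVP gives 47.6 kcal/mol.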